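`CC(=O)[N-:6]/[N+:4](C)=[N:3]/C.C1CC1[C:7]#[CH:2]`

The ring in which the bonds change holds five reacting atoms at the saddle point, N3, N4, N6, C7 and C2, and their labels stand in the reaction as drawn: `CC(=O)[N-:6]/[N+:4](C)=[N:3]/C.C1CC1[C:7]#[CH:2]>>CC(=O)[N:6]1[N:4](C)[N:3](C)[CH:2]=[C:7]1C1CC1`. As drawn, from left to right, this step is a 1,3-dipolar cycloaddition of an azimine to an alkyne.

The azimine `C/[N:3]=[N+:4](\C)[N-:6]C(C)=O` is an open chain of three nitrogen atoms. At one end stands N6, which carries an acetyl group and a formal negative charge. The middle atom, N4, carries a methyl group and a formal positive charge. At the other end stands N3, which carries a methyl group. As drawn, N4 is joined to N6 by a single bond and to N3 by a double bond. The acetyl group is attached to N6 through its carbonyl carbon. The alkyne `[CH:2]#[C:7]C1CC1` has a carbon-carbon triple bond, C2-C7, at the end of its chain. C2 is the terminal carbon and bears one hydrogen. C7 bears a cyclopropyl group, a ring of three carbons. The acetyl oxygen and the cyclopropyl group stand outside the set of reacting atoms.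

Each end of the nitrogen chain bonds to one alkyne carbon: N3 to the terminal C2, and N6 to C7, the carbon with the cyclopropyl group. Two bonds form, N3-C2 and N6-C7. N3-N4 drops to a single bond, and C2-C7 drops to a double bond. N4-N6 is drawn as a single bond on both sides of the reaction. The product `CC(=O)[N:6]1[C:7](C2CC2)=[CH:2][N:3](C)[N:4]1C` is neutral at N4 and N6, with formal charges on neither atom. New in it is a five-membered ring of three nitrogens and two carbons, closed by N3-C2 and N6-C7, with C2-C7 as its one double bond.

Counted from the separated molecules; in this class two molecules meet at the saddle point; all at B3LYP-D3(BJ)/def2-SVP, geometries and harmonic frequencies too, as ideal gases at 298.15 K and 1 atm each. A Gibbs free energy of activation adds to the electronic barrier the changes in zero-point energy, thermal enthalpy and, times minus the temperature, entropy. The barrier goes from 5.3 kcal/mol in electronic energy to 19.7 kcal/mol in free energy: by +14.4 kcal/mol. Two molecules become one unit at the saddle point, so free motion turns into vibration: the entropy term alone comes to +13.9 kcal/mol. 338 reactions counted for the class: a median correction of +13.7 kcal/mol, four in five between +12.1 kcal/mol and +14.7 kcal/mol; here it lies inside that range. Adding 13.7 kcal/mol to the electronic barrier of each of these reactions gave the one in free energy to within 1.6 kcal/mol in at least four cases in five: the margin to keep. Here: 5.3 kcal/mol plus 13.7 kcal/mol makes 19.0 kcal/mol, against 19.7 kcal/mol computed: 0.7 kcal/mol apart, inside the margin.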